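`[c:10]1(-[c:7]2[c:3]3[cH:6]c(F)ccc3n(CC(=O)O)[c:4]2[CH3:1])[cH:5]n(CC(C)(C)C)c(=O)c2[c:2]1[cH:9]ccc2`

The molecule has two ring systems. One is a five-membered ring holding a nitrogen, fused to a benzene ring that bears fluorine, with an acetic acid chain on that nitrogen. The other is a six-membered ring holding a nitrogen and a carbonyl group, fused to a further benzene ring, with a neopentyl group on its nitrogen. A single bond joins them, running from C7 of the first system to C10 of the other. The drawing is `[c:10]1(-[c:7]2[c:3]3[cH:6]c(F)ccc3n(CC(=O)O)[c:4]2[CH3:1])[cH:5]n(CC(C)(C)C)c(=O)c2[c:2]1[cH:9]ccc2`. The bond that moves is C7-C10. No bond forms or breaks: this is a rotation about the bond between two aromatic rings, through the plane. Next to the axis, C3 belongs to a fused ring, C4 bears a methyl group, C5 bears a hydrogen and C2 belongs to a fused ring. Going through the plane brings C4 past C5 and C3 past C2. Only this passage was computed, not the one that brings C4 past C2.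

The forecaster looked at the bond from C7 to C10 and saw an electron-rich five-membered ring tied to a pyridone-type ring, with every flanking position but C5 occupied. Conjugation between the rings seemed too weak to offset the crowding, so the forecaster placed the ground state near perpendicular, falling a little short of square because some residual overlap remained. In the flat form, the forecaster reasoned, the methyl group on C4 pressed against H5 while H6 pressed against H9, and the latter contact looked the severe one, with inward-pointing hydrogens on fused rings colliding head-on. The methyl against H5 also looked costly, though it seemed the milder pairing for that group, as it avoided the inward hydrogen H9. Against this the forecaster set some relief: the five-membered ring splayed its substituents outward, easing both contacts compared with a binaphthyl-type case, and the transition state could bend the bond at C10, buckle both rings and let the methyl rotate to present its hydrogens favourably. The distant neopentyl, acid and fluorine groups were judged to have little effect. Weighing the contacts against this relief, the forecaster settled on a figure for the barrier.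

Both energies and geometries are those of the neural network potential OrbMol v2. How far do the rings turn on the way over? At the top the twist about C7-C10 comes to 16°; it is about 65° at the outset and about 70° at the finish. The forecast of 78° for the twist at the start was about 13° too wide. At the top the dihedral angle C4-C7-C10-C2 comes to 163°. What happens at the axis itself? C7-C10 stands at 1.49 Å at the top, against 1.47 Å at the outset and 1.47 Å at the finish. The angle C3-C7-C10 reads 133° at the top, against 126° at the outset and 126° at the finish. Which hydrogens meet? Where C4 passes C5, H1···H5 closes to 2.10 Å at the top. Where C3 passes C2, H6···H9 closes to 1.78 Å at the top. What is the barrier, and on what scale? Counting starts at the starting minimum, in gas-phase electronic energy. The calculation finds a 23.4 kcal/mol barrier. The path was followed from a single starting conformer. The forecast of 19.0 kcal/mol for the barrier came out 4.4 kcal/mol too low. The potential imitates ωB97M-V with def2-TZVPD. How do the start and the end compare in energy? The end minus the start comes to 0.2 kcal/mol, and the two count as level.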